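Start with the structures as drawn: `CC/[CH:5]=[CH:1]/C=O.C[C:6](=[O:9])[O:8][OH:4]>>CC[C@H:5]1[C@H:1](C=O)[O:4]1.C[C:6]([OH:9])=[O:8]`. On the alkene, C5 carries an ethyl group and C1 carries the aldehyde group, and each of these two carbons keeps one hydrogen. On the peracid, O4 carries H4 and is joined to O8, which sits on C6; that carbon also holds a methyl group and the carbonyl oxygen O9.

As drawn, from left to right, this step is an epoxidation of an alkene by a peracid (the Prilezhaev reaction).

Now compare the two sides. O4 ends up on both alkene carbons, in a three-membered ring with C5 and C1, and the aldehyde group stays on C1. C5-O4 and C1-O4 form, and O4-O8 breaks. O4-H4 breaks too, and H4-O9 forms. C5-C1 drops to a single bond. On the acid side, O8-C6 rises to a double bond and C6-O9 drops to a single bond.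

The saddle point of this step has the aldehyde's carbonyl group s-trans to the reacting double bond, and it was optimised at B3LYP-D3(BJ)/def2-SVP, along with the minima on both sides. How high is the barrier at that level? What do the same structures give at other levels, and how many kcal/mol separate those answers?

For what comes next, energies are given in electronic energy at B3LYP-D3(BJ)/def2-SVP in the gas phase, unless something else is named, and a barrier is counted from the separated molecules. The calculation gives a barrier of 13.5 kcal/mol in electronic energy above the separated molecules at B3LYP-D3(BJ)/def2-SVP in the gas phase. Between the two sides of the step it finds a reaction energy of -44.5 kcal/mol in electronic energy between the separate, relaxed molecules of the two sides at B3LYP-D3(BJ)/def2-SVP in the gas phase.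

Single points on those same structures come next, and the first puts the climb at a barrier of 26.9 kcal/mol in electronic energy above the separated molecules at M06-2X/6-31G(d)//B3LYP-D3(BJ)/def2-SVP in the gas phase. The two sides stand at a reaction energy of -51.2 kcal/mol in electronic energy between the separate, relaxed molecules of the two sides at M06-2X/6-31G(d)//B3LYP-D3(BJ)/def2-SVP in the gas phase. Set against B3LYP-D3(BJ)/def2-SVP, M06-2X/6-31G(d)//B3LYP-D3(BJ)/def2-SVP raises the barrier, counted from the separated molecules, by 13.4 kcal/mol, both in electronic energy in the gas phase.

With a change of basis set, the next single point yields a barrier of 30.1 kcal/mol in electronic energy above the separated molecules at M06-2X/def2-TZVP//B3LYP-D3(BJ)/def2-SVP in the gas phase. For the two sides it yields a reaction energy of -50.3 kcal/mol in electronic energy between the separate, relaxed molecules of the two sides at M06-2X/def2-TZVP//B3LYP-D3(BJ)/def2-SVP in the gas phase. Set against B3LYP-D3(BJ)/def2-SVP, M06-2X/def2-TZVP//B3LYP-D3(BJ)/def2-SVP raises the barrier, counted from the separated molecules, by 16.6 kcal/mol, both in electronic energy in the gas phase.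

Another functional on that basis set closes the series, and the saddle point now stands at a barrier of 26.2 kcal/mol in electronic energy above the separated molecules at ωB97M-V/def2-TZVP//B3LYP-D3(BJ)/def2-SVP in the gas phase. The two sides come out with a reaction energy of -47.2 kcal/mol in electronic energy between the separate, relaxed molecules of the two sides at ωB97M-V/def2-TZVP//B3LYP-D3(BJ)/def2-SVP in the gas phase. Set against B3LYP-D3(BJ)/def2-SVP, ωB97M-V/def2-TZVP//B3LYP-D3(BJ)/def2-SVP raises the barrier, counted from the separated molecules, by 12.6 kcal/mol, both in electronic energy in the gas phase.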